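Start at the reactant end of the path, where every bond stands as drawn: `C[C@@:8]12[C@H]([N+](=O)[O-])[C@@H](C(F)(F)F)[C@@H:4]([CH:3]=[N:6]1)[N:2]=[N:9]2>>C[C:8]1=[N:6][CH:3]=[CH:4][C@H](C(F)(F)F)[C@H]1[N+](=O)[O-].[N:2]#[N:9]`.

The step drawn here, read from left to right, is a retro-Diels-Alder loss of dinitrogen from the bicyclic adduct of an azine and an alkene.

The reactant, `C[C@@:8]12[N:6]=[CH:3][C@@H:4]([N:2]=[N:9]1)[C@H](C(F)(F)F)[C@H]2[N+](=O)[O-]`, has eight ring atoms, arranged as three bridges of two atoms each between two bridgehead carbons. Those bridgeheads are C8 and C4. One bridge is the pair N9 and N2, joined by a nitrogen-nitrogen double bond, with N9 on C8 and N2 on C4. A second bridge runs from C8 through N6 and C3 to C4. It holds the carbon-nitrogen double bond C3-N6, while C8-N6 and C4-C3 are single bonds at this end of the path. The third bridge is a pair of saturated carbons, each with one hydrogen: the one on C8 carries the nitro group, and the one on C4 carries the trifluoromethyl group.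

Now the reacting atoms and what sits on them. C8 carries no hydrogen: its four neighbours are the methyl group, N6, N9 and the carbon bearing the nitro group. C4 has one hydrogen, and its other neighbours are C3, N2 and the carbon bearing the trifluoromethyl group. C3 carries one hydrogen and N6 carries none. The two bonds that break share no atom, and each runs from a bridgehead carbon to a nitrogen of the same bridge. C8-N9 ends at the carbon with the methyl group, beside the nitro-bearing carbon. N2-C4 ends at the carbon with the hydrogen, beside the carbon bearing the trifluoromethyl group.

The two end structures show what has to happen. C8-N9 breaks and N2-C4 breaks, and the two nitrogens leave as dinitrogen, `[N:2]#[N:9]`. N9-N2 rises to a triple bond. No new link between atoms is made, and the remaining changes are changes of bond order within the second bridge and its bridgeheads. C8-N6 rises to a double bond, C3-N6 drops to a single bond, and C4-C3 rises to a double bond.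

The product, `C[C:8]1=[N:6][CH:3]=[CH:4][C@H](C(F)(F)F)[C@H]1[N+](=O)[O-]`, is a six-membered ring of one nitrogen and five carbons. Going round it from C8, the ring passes N6, C3, C4, the carbon with the trifluoromethyl group and the carbon with the nitro group. The methyl group stays on C8, which is now doubly bonded to N6. The two carbons bearing the nitro and trifluoromethyl groups keep the neighbours they had in the reactant.

Counted from the minimum at the reactant end of the path, the energies are electronic, at B3LYP-D3(BJ)/def2-SVP in the gas phase; how far a bond has come is measured by the share made of its change in Wiberg bond order from end to end of the path.

The step has a barrier of 6.0 kcal/mol and a reaction energy of -36.8 kcal/mol.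

At the saddle point C8-N9 measures 1.80 Å (bond order 0.58) and N2-C4 measures 1.83 Å (bond order 0.58).

There the two breaking bonds have come 37% of their way on the mean; in its class, 376 steps computed alike, the median is 39% and eight of ten lie between 36% and 42%: this step lies at the lower edge of that span, within a point of its end.

Cut in two at their median reaction energy, -35.3 kcal/mol, these steps stand so: the more downhill half has its saddle points at a median of 38%, the other half at 39%: within a point of each other: in this class the two halves do not part; this step is of the more downhill half.

Its class beside two others computed alike, in the order of their median reaction energies; each gives that median and the median of how far the bonds have come at the saddle points: this step's own class, 376 steps: -35.3 kcal/mol, 39%; 66 steps of the kind a 1,3-dipolar cycloaddition of a nitrile sulfide to a carbonyl group: -23.5 kcal/mol, 32%; 181 steps of the kind a 1,3-silyl shift of an allylsilane: +4.2 kcal/mol, 51%.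

A next step of this step's class has 3 points to allow for around the class's median: eight of ten or more of its steps keep within that. At the more reliable ωB97M-V/def2-TZVP the median reaction energy for the 1,3-dipolar cycloaddition of a nitrile sulfide to a carbonyl group would be about -36 kcal/mol in place of -23.5 kcal/mol.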